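Notes to self on this step: `CC(O[C@@H]1[C@H](OC(=O)c2ccccc2)[C@]2(C)[C@@H](/C=C(\C=C)[C:9]([O:1][CH2:6][CH:8]=[CH2:2])=[CH2:3])C([C@@H](C[C@H]2C(C)(C)[C@@H]1O)OC(C)=O)=O)=O>>c1ccc(cc1)C(O[C@@H]1[C@]2(C)[C@H](C([C@@H](C[C@H]2C([C@H](O)[C@@H]1OC(C)=O)(C)C)OC(=O)C)=O)/C=C(/[C:9]([CH2:3][CH2:2][CH:8]=[CH2:6])=[O:1])C=C)=O`.

On seeing these structures the forecaster thought of a single concerted shift. As drawn, the step is a Claisen rearrangement of an allyl enol ether.

Reading the drawing: C2-C3 forms and C6-O1 breaks. C9-C3 becomes single and O1-C9 becomes a double bond, so C9 is a carbonyl carbon in the product. C2-C8 turns into a single bond and C8-C6 turns into a double bond, so the product carries a terminal alkene. C9 also bears the diene chain that runs out to the fused ring system, and the allyl part carries no substituent.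

The forecaster reasoned that the only electronic perturbation should be at C9. It expected the conjugated unit there to stabilise the transition state modestly. It also expected that unit to favour earlier cleavage of the carbon-oxygen bond. The forecaster assumed that little conjugation would have to be paid back. The remote ring system should have only a small effect. From the unsubstituted parent the forecaster reasoned that this barrier should fall below the parent's.

For the geometry it expected a dissociative transition state, with bond breaking ahead of bond making. It reasoned that the substituent should help stretch C6-O1, and that C2-C3 should stay long.

Now the calculation, item by item: the barrier first, then the bonds. Both geometries and energies were taken from OrbMol v2, which is a neural network potential. For the energies, gas-phase electronic energy is meant, counted from the starting minimum.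

How high is this step? The reactant faces a barrier that comes to 27.3 kcal/mol. The blind forecast of 27.0 kcal/mol for the barrier lay 0.3 kcal/mol too low. Next comes a reaction energy of -20.5 kcal/mol from start to end of the path. One starting conformer underlies the barrier.

On to the bonds at the saddle point. Bond orders are of Wiberg's kind, computed with GFN2-xTB. The two bonds drawn as forming and breaking show a C2-C3 bond order of 0.38 at the saddle and a C6-O1 bond order of 0.49. Around C9 the transition state has a C9-C3 bond order of 1.44 beside an O1-C9 bond order of 1.34. In the allyl part it has a C8-C6 bond order of 1.36 beside a C2-C8 bond order of 1.52.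

Now the lengths, with the pictures side by side. The reactant has C6-O1 at 1.43 Å at the reactant end of the path. The saddle point has C6-O1 at 1.85 Å at the saddle point. The guess of 1.97 Å for C6-O1 ended up 0.12 Å too long.

The other drawn bond gets the same treatment. The product has C2-C3 of length 1.54 Å at the product end of the path. The saddle point has a C2-C3 distance of 2.16 Å in the transition state. The forecast of 2.35 Å for C2-C3 lay 0.19 Å too long. The potential aims to copy ωB97M-V/def2-TZVPD. A fit to DFT on related steps lowered the energy of the saddle point by three tenths of a kcal/mol.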